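How do the bonds change when methoxyketene and isopropylketene join, and how high is the barrier?

Let's start with what is drawn, the groups on and next to the reacting atoms: `CO[CH:1]=[C:9]=O.CC(C)[CH:8]=[C:4]=O>>CO[C@@H:1]1[C:9](=O)[C@H:8](C(C)C)[C:4]1=O`. As drawn, from left to right, this step is a [2+2] cycloaddition of two ketenes to a cyclobutane-1,3-dione.

Take methoxyketene. A double bond joins C1 and C9. C1 carries one hydrogen and a methoxy group, attached through the methoxy oxygen. C9 carries no hydrogen, and its second double bond goes to its own oxygen. Now take isopropylketene. Here a double bond joins C8 and C4. C8 carries one hydrogen and an isopropyl group, attached through that group's central carbon. C4 carries no hydrogen, and its second double bond goes to its own oxygen. Each molecule therefore has one end with a substituent, C1 or C8, and one carbonyl end, C9 or C4.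

Now read the labels on both sides of the arrow. Two bonds form. C1-C4 forms, joining the carbon that bears the methoxy group to the carbonyl carbon of isopropylketene. C9-C8 forms, joining the carbonyl carbon of methoxyketene to the carbon that bears the isopropyl group. Take care with this pairing: each new bond links a substituted end to a carbonyl end. C1-C9 drops to a single bond, and C8-C4 drops to a single bond. Both carbon-oxygen double bonds stand as drawn, and every atom of the two molecules is present in the product.

What is new in the product is a four-membered ring of carbon atoms, whose members in sequence are C1, C9, C8 and C4. C1 now bears the methoxy group and a hydrogen, C8 bears the isopropyl group and a hydrogen, and C9 and C4 are ring carbonyl carbons.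

B3LYP-D3(BJ)/def2-SVP for energies, geometries and harmonic frequencies alike, ideal gases at 298.15 K and 1 atm each; in this class two molecules meet at the saddle point, and barriers count from the separated molecules. The Gibbs free energy of activation is the electronic barrier plus the changes in zero-point energy and thermal enthalpy, plus the entropy term, which is minus the temperature times the change in entropy. This reaction's barrier: 9.3 kcal/mol in electronic energy, 22.3 kcal/mol in free energy; the correction is +13.0 kcal/mol. By itself the entropy term is +12.2 kcal/mol: two molecules that moved freely are one unit at the saddle point, and that motion is now vibration. 99 reactions of the class are counted: their median correction is +13.8 kcal/mol, and four of five run from +12.9 kcal/mol to +14.7 kcal/mol; here it lies inside that range. For a further reaction of the class: its electronic barrier plus 13.8 kcal/mol, margin 0.9 kcal/mol: enough in at least four of five counted reactions. Here: 9.3 kcal/mol plus 13.8 kcal/mol makes 23.1 kcal/mol, against 22.3 kcal/mol computed: 0.8 kcal/mol apart, inside the margin.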